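In `COC(=O)C[S:4][O:2][CH2:5][C:9]#[C:3]C(C)(C)C>>COC(=O)C[S@@:4](=[O:2])[C:3](C(C)(C)C)=[C:9]=[CH2:5]`, the bond to be made is C3-S4 and the bond to be broken is C5-O2. As drawn, from left to right, this step is a [2,3]-sigmatropic rearrangement of a propargylic sulfenate to an allenyl sulfoxide. The reactant is an open chain in which S4 carries two single bonds, one to O2 and one to the methylene carbon of a methyl ester side arm. O2 is bonded in turn to C5, a methylene carbon, and C5 to C9, one end of the C3-C9 triple bond. The other alkyne carbon, C3, bears a tert-butyl group. Read along the chain, S4, O2, C5, C9 and C3 are five atoms in a row, with S4 and C3 at the two ends. The product is a sulfoxide and an allene in one molecule. O2-S4 rises to a double bond, and S4 is drawn there with a defined configuration, a stereocentre that the reactant lacks. C9-C5 rises to a double bond. C5 is the terminal methylene end of the allene and C9 its central carbon. C3-C9 is a double bond on the product side, and C3, at the other end of the allene, bears sulfur and the tert-butyl group. A reaction energy is the difference between the reactant and the product, each at its lowest located minimum; electronic energies in the gas phase are used throughout; both levels are run on one set of geometries, from B3LYP-D3(BJ)/def2-SVP. This step's reaction energy reads 8.1 kcal/mol at B3LYP-D3(BJ)/def2-SVP and -0.9 kcal/mol at ωB97M-V/def2-TZVP: a shift of -9.0 kcal/mol; the two levels give the reaction energy opposite signs. Within the class, over 89 counted steps, the median shift is -7.8 kcal/mol and eight of ten fall between -9.2 kcal/mol and -6.7 kcal/mol; among those counted, this step lies inside that span. Given a further step of the class, the estimate of the reaction energy at ωB97M-V/def2-TZVP is the value at B3LYP-D3(BJ)/def2-SVP less 7.8 kcal/mol, usually to within 1.4 kcal/mol, as far as that span reaches from the median; it is the shift's spread that the margin measures: how near either level comes to the true value is another matter. Applied to this step, the rule turns 8.1 kcal/mol into 0.3 kcal/mol (less 7.8 kcal/mol); the calculation at ωB97M-V/def2-TZVP has -0.9 kcal/mol, a gap of 1.2 kcal/mol, inside the margin.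

How often such an estimate holds was counted on some computed cases of the class; for further cases it may hold less often.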